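Let us look at which groups sit where in `CO[C@@H:5]1[C:8](=O)[CH:4]=[C:9]1c1ccc(C(F)(F)F)cc1>>CO/[CH:5]=[C:9](\c1ccc(C(F)(F)F)cc1)[CH:4]=[C:8]=O`. Take the left side: the four-membered ring carries a methoxy group and a hydrogen on C5, a carbonyl oxygen on C8, a hydrogen on C4, and a benzene ring with a trifluoromethyl group on C9. C4 and C9 share the ring double bond, and C5 is bonded to both C8 and C9. On the right the ring is gone and we have an open chain. C8-C5 breaks. C4-C9 drops to a single bond, C9-C5 rises to a double bond, and C8-C4 gains double-bond character. The methoxy group stays on C5 and the aryl ring stays on C9. As drawn, from left to right, this step is an electrocyclic ring opening of a cyclobutenone to a vinylketene.

What should we look for from these structures alone? The forecaster reasoned that the methoxy group on C5 would rotate outward as the ring opens. It expected that direction of turning to lower the barrier. The aryl ring on C9 should help the conjugated system that develops. The forecaster judged that the transition state would come early. It reasoned that C8-C5 would be only modestly stretched there and that most of the change in shape would come beyond it. The forecaster pictured a single concerted stage, with the bond breaking and the shifting of the pi electrons coupled.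

Now we walk along the path, and we fix our conventions. Unless something else is named, an energy here is an electronic energy at B3LYP-D3(BJ)/def2-SVP in the gas phase, and a barrier is counted from the minimum at the reactant end of the path. The bond orders are of Wiberg's kind, in the IAO basis. Our eye stays on C8-C5, the bond drawn as breaking. 49% into the stretch of the path in which the bonds change, the electronic energy at B3LYP-D3(BJ)/def2-SVP in the gas phase stands at 19.9 kcal/mol above the minimum at the reactant end of the path; C8-C5 is 1.97 Å long (bond order 0.56). At what point is C8-C5 half changed? C8-C5 is half changed at 55% of the stretch of the path in which the bonds change. And where does the transition state lie? The transition state lies at 59% of that stretch. How high does it stand? The climb comes out as a 25.4 kcal/mol barrier in electronic energy above the minimum at the reactant end of the path at ωB97M-V/def2-TZVP//B3LYP-D3(BJ)/def2-SVP in the gas phase. The path's own figure is a 21.6 kcal/mol barrier in electronic energy above the minimum at the reactant end of the path at B3LYP-D3(BJ)/def2-SVP in the gas phase. The blind forecast of 25.0 kcal/mol for the barrier in electronic energy above the minimum at the reactant end of the path at B3LYP-D3(BJ)/def2-SVP in the gas phase came out 3.4 kcal/mol too high. Turning to the position of the saddle point, the blind forecast that the transition state would be early does not hold: judged by how far the bond change has come at the transition state, 56% (under 40% early, over 60% late), the transition state is central; the per cent of the stretch says where it lies on the way, which is another measure. The blind forecast that the path would run in one stage holds: along the path the bonds change in one stage.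

We come back to C8-C5 once more, toward the right-hand side. 96% into the stretch of the path in which the bonds change, the electronic energy at B3LYP-D3(BJ)/def2-SVP in the gas phase stands at 9.9 kcal/mol above the minimum at the reactant end of the path; C8-C5 is 2.47 Å long (bond order 0.09). The point at 96% of that stretch is not the path's end: its energy stands 11.6 kcal/mol above the minimum at the product end of the path. The calculation gives a -1.7 kcal/mol reaction energy in electronic energy between the minima at the two ends of the path at B3LYP-D3(BJ)/def2-SVP in the gas phase.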